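On seeing `COc1ccccc1[C:5]1=[CH:1][CH:3]=[CH:8][C@@H:6]1[SiH3:7]>>COc1ccccc1[C@@:5]1([SiH3:7])[CH:1]=[CH:3][CH:8]=[CH:6]1`, the eye goes at once to the silyl group. It stands on C6 on the left and on C5 on the right, and C5 carries the methoxyphenyl group on both sides. Both sides hold a five-membered carbon ring. Si7-C6 breaks and Si7-C5 forms. C5-C1 drops to a single bond, C1-C3 rises to a double bond, C3-C8 drops to a single bond and C6-C8 rises to a double bond. The step drawn here, read from left to right, is a [1,5]-sigmatropic shift of a silyl group around a cyclopentadiene ring.

The forecaster reasoned that silicon was large, polarisable and electropositive. The forecaster pictured a bridged silicon between C5 and C6, with the five ring carbons sharing a delocalised arrangement. The forecaster judged that the long, soft silicon-carbon bonds would stretch at little cost. The forecaster thought that silicon could also use a low-lying acceptor orbital in the bridged geometry. From these points the forecaster inferred an easy migration. The substituents were expected to tilt the energetics. The forecaster argued that the aryl group on C5 was conjugated with the ring diene in the reactant and that this conjugation would be lost in the product. C5 was expected to end as a quaternary carbon bearing both the silyl and the aryl groups. The product should therefore lie above the reactant. The forecaster concluded that the transition state would be late and that Si7-C5 would be somewhat shorter than Si7-C6 there. The forecaster guessed a value for the barrier and a length for each of these two bonds.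

The geometry comes next. The optimised reactant has an Si7-C6 distance of 1.92 Å at the reactant end of the path. Next along the path stands an Si7-C6 distance of 2.21 Å at the transition state. Concerning this distance, the forecast of 2.30 Å for Si7-C6 came out 0.09 Å too long, which counts as a hit. On the forming side the saddle point shows an Si7-C5 distance of 2.15 Å. The forecast of 2.22 Å for Si7-C5 came out 0.07 Å too long, which counts as a hit. Si7-C6 at the transition state, 2.21 Å, is longer than Si7-C5, 2.15 Å. The migration ends with an Si7-C5 distance of 1.96 Å at the product end of the path.

How far has each bond travelled at the saddle point? The charges are IAO charges and the bond orders are of Wiberg's kind, in the IAO basis, at B3LYP-D3(BJ)/def2-SVP. The two contacts of silicon appear as Si7-C5 with a bond order of 0.44 at the transition state and Si7-C6 with a bond order of 0.37. Si7-C5 has made 56% of its change in bond order, and Si7-C6 has made 59% of its change in bond order. On average the two forming and breaking bonds stand at 57% of their change in bond order. As to the place of the saddle point on the path, the blind forecast that the transition state would be late does not hold: the transition state is central. Si7-C6 and Si7-C5 are about equally far along at the transition state, and the path runs in one stage.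

The ring takes part as well. One pair of ring bonds appears as C6-C8 with a bond order of 1.41 at the transition state and C1-C3 with a bond order of 1.50. The other pair appears as C5-C1 with a bond order of 1.26 and C3-C8 with a bond order of 1.39. The atoms at the centre of the shift carry charges as well. The departure point has a charge of -0.35 e on C6 at the reactant end of the path and a charge of -0.22 e on C6 at the transition state. The arrival point has a charge of -0.01 e on C5 at the reactant end of the path and a charge of -0.11 e on C5 at the transition state. The migrating silicon has a charge of 0.65 e on Si7 at the reactant end of the path and a charge of 0.68 e on Si7 at the transition state.

What remains is the height of the climb and the balance between the two sides. Barriers are counted from the reactant at its lowest located minimum; unless something else is named they are given in free energy (harmonic, 1 atm), in the gas phase, at ωB97M-V/def2-TZVP//B3LYP-D3(BJ)/def2-SVP. Between the two sides the calculation places a reaction energy in free energy (harmonic, 1 atm) between the separate, relaxed molecules of the two sides at ωB97M-V/def2-TZVP//B3LYP-D3(BJ)/def2-SVP in the gas phase that comes to 5.6 kcal/mol. The continuum media come into the picture in two sentences. Going from the gas phase to the SMD (solvation model based on density) continuum model of acetonitrile at B3LYP-D3(BJ)/def2-SVP, in electronic energy, moves the barrier, counted from the reactant at its lowest located minimum, by 0.1 kcal/mol, which counts as about the same. Going from the gas phase to the SMD (solvation model based on density) continuum model of toluene at B3LYP-D3(BJ)/def2-SVP, in electronic energy, moves the barrier, counted from the reactant at its lowest located minimum, by 0.0 kcal/mol, which counts as about the same. The gas-phase barrier itself comes from five functional and basis combinations. Keeping the structures of the saddle point and of the minima on both sides as B3LYP-D3(BJ)/def2-SVP gave them, the barrier in free energy (harmonic, 1 atm) above the reactant at its lowest located minimum in the gas phase is 15.2 kcal/mol at B3LYP-D3(BJ)/def2-SVP, 12.5 kcal/mol at PBE0-D3(BJ)/def2-SVP, 15.3 kcal/mol at ωB97X-D/6-311+G(d,p), 14.9 kcal/mol at ωB97X-D/def2-TZVP and 12.4 kcal/mol at ωB97M-V/def2-TZVP. The blind forecast of 17.0 kcal/mol for the barrier in free energy (harmonic, 1 atm) above the reactant at its lowest located minimum at ωB97M-V/def2-TZVP//B3LYP-D3(BJ)/def2-SVP in the gas phase came out 4.6 kcal/mol too high.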